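How high is the barrier of this step, and how does that number depend on the kind of energy quoted?

In `[CH2:7]=[N+:4](C)[N-:8]C(=O)OC` the methylene carbon C7 is bonded to the positively charged N4, which also bears a methyl group, and N4 is bonded to the negatively charged N8, which bears a methoxycarbonyl group. In `C/[CH:1]=[CH:6]\[N+](=O)[O-]` the double bond joins C1, which bears a methyl group, to C6, which bears a nitro group. The step as drawn is `COC(=O)[N-:8][N+:4](C)=[CH2:7].C/[CH:1]=[CH:6]\[N+](=O)[O-]>>COC(=O)[N:8]1[N:4](C)[CH2:7][C@@H:1](C)[C@H:6]1[N+](=O)[O-]`. The new bonds C7-C1 and N8-C6 form, while C7-N4 and C1-C6 each drop to a single bond. The product `COC(=O)N1[C@H]([N+](=O)[O-])[C@H](C)CN1C` holds a five-membered ring. The step drawn here, read from left to right, is a 1,3-dipolar cycloaddition of an azomethine imine to an alkene. The transition state treated here is the exo one.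

From these structures the forecaster reasoned that the nitro group would make the alkene a strong acceptor and the anionic nitrogen a reasonable donor. The forecaster thought that the carbamate on N8 would dampen that interaction somewhat. The barrier should then be lower than for an unactivated alkene. The forecaster argued that two new sigma bonds replacing two pi bonds should pay strongly and that discharging the dipole's charge separation should add to this. It expected the lost delocalization of the dipole to stand against that gain, and it still expected a clearly exothermic step.

Here the level is ωB97M-V/def2-TZVP//B3LYP-D3(BJ)/def2-SVP in the gas phase, energies are told in electronic energy and a barrier is measured from the separated molecules, save where something else is named. The calculation gives the step a barrier of 8.0 kcal/mol above the separated molecules, in electronic energy at ωB97M-V/def2-TZVP//B3LYP-D3(BJ)/def2-SVP in the gas phase. The blind forecast of 15.0 kcal/mol for the barrier in electronic energy above the separated molecules at ωB97M-V/def2-TZVP//B3LYP-D3(BJ)/def2-SVP in the gas phase came out 7.0 kcal/mol too high.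

Zero-point energy comes in next, and the step shows a barrier of 9.5 kcal/mol above the separated molecules, in electronic energy with zero-point energy at ωB97M-V/def2-TZVP//B3LYP-D3(BJ)/def2-SVP in the gas phase. Enthalpy is the following kind, with a barrier of 9.0 kcal/mol above the separated molecules, in enthalpy at ωB97M-V/def2-TZVP//B3LYP-D3(BJ)/def2-SVP in the gas phase. Free energy brings a barrier of 23.4 kcal/mol above the separated molecules, in free energy (harmonic, 1 atm) at ωB97M-V/def2-TZVP//B3LYP-D3(BJ)/def2-SVP in the gas phase.

The treatment of low modes after Grimme gives each vibration an entropy between that of a harmonic oscillator and that of a free rotor, closer to the rotor the softer the vibration, while zero-point energy and enthalpy stay harmonic. That treatment leaves a barrier of 23.6 kcal/mol above the separated molecules, in free energy (low modes after Grimme, 1 atm) at ωB97M-V/def2-TZVP//B3LYP-D3(BJ)/def2-SVP in the gas phase.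

The standard state is the remaining choice. The harmonic treatment then shows a barrier of 21.5 kcal/mol above the separated molecules, in free energy (harmonic, 1 M) at ωB97M-V/def2-TZVP//B3LYP-D3(BJ)/def2-SVP in the gas phase. The treatment after Grimme shows a barrier of 21.7 kcal/mol above the separated molecules, in free energy (low modes after Grimme, 1 M) at ωB97M-V/def2-TZVP//B3LYP-D3(BJ)/def2-SVP in the gas phase.

Where does the step lead? The separate molecules show a reaction energy that comes to -52.2 kcal/mol between the separate, relaxed molecules of the two sides, in electronic energy at ωB97M-V/def2-TZVP//B3LYP-D3(BJ)/def2-SVP in the gas phase. The blind forecast of -27.0 kcal/mol for the reaction energy in electronic energy between the separate, relaxed molecules of the two sides at ωB97M-V/def2-TZVP//B3LYP-D3(BJ)/def2-SVP in the gas phase came out 25.2 kcal/mol too high. The path shows a reaction energy that comes to -45.8 kcal/mol between the minima at the two ends of the path, in electronic energy at ωB97M-V/def2-TZVP//B3LYP-D3(BJ)/def2-SVP in the gas phase. The geometry's own method shows a reaction energy that comes to -39.6 kcal/mol between the minima at the two ends of the path, in electronic energy at B3LYP-D3(BJ)/def2-SVP in the gas phase.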